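In `c1cc(/[C:2](=[CH:7]\COC[CH:6]=[CH2:8])[CH:9]=[CH2:4])ccn1>>c1cc([C:2]2=[CH:9][CH2:4][CH2:8][C@@H:6]3COC[C@@H:7]32)ccn1`, a pyridine ring sits on C2. C2 stands between C7, to which it is double-bonded, and C9, which carries the terminal double bond to C4. C7 bears a chain of a methylene, an oxygen and a methylene, and this chain ends at C6, which is double-bonded to the terminal C8.

Which bonds must change? C7-C6 and C4-C8 are the two bonds that form. C7-C2, C9-C4 and C6-C8 drop to single bonds, and C2-C9 rises to a double bond. In the product, a six-membered carbon ring is fused to a five-membered ring holding the oxygen. At the saddle point that ring fusion is cis.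

The step drawn here, read from left to right, is an intramolecular Diels-Alder reaction.

What should the structures lead one to anticipate? The forecaster reasoned that the unactivated alkene would offer no strong polarization to lower the barrier. It thought the pyridine ring on C2 would change the frontier energies little. The forecaster argued that the tether would hold the two partners near each other, but that closing the five-membered ring would cost something at the saddle point. The forecaster concluded on its figure by balancing the plain alkene against the favourable tether. For the energy of the whole step, the forecaster reasoned that two pi bonds turning into two sigma bonds would release energy strongly. It expected the C2-C9 double bond to stay conjugated with the pyridine ring. It thought the new five-membered ring and the cis fusion would trim the gain somewhat.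

How high is the barrier, then? What follows is electronic energy at ωB97M-V/def2-TZVP on geometries from B3LYP-D3(BJ)/def2-SVP in the gas phase wherever nothing else is named, with each barrier counted from the reactant at its lowest located minimum. The calculation gives a 26.1 kcal/mol barrier in electronic energy above the reactant at its lowest located minimum at ωB97M-V/def2-TZVP//B3LYP-D3(BJ)/def2-SVP in the gas phase. As for this climb, the blind forecast of 26.0 kcal/mol for the barrier in electronic energy above the reactant at its lowest located minimum at ωB97M-V/def2-TZVP//B3LYP-D3(BJ)/def2-SVP in the gas phase came out 0.1 kcal/mol too low, which counts as a hit.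

What happens to that figure when the kind of energy changes? First comes a 26.8 kcal/mol barrier in electronic energy with zero-point energy above the reactant at its lowest located minimum at ωB97M-V/def2-TZVP//B3LYP-D3(BJ)/def2-SVP in the gas phase. Then stands a 25.5 kcal/mol barrier in enthalpy above the reactant at its lowest located minimum at ωB97M-V/def2-TZVP//B3LYP-D3(BJ)/def2-SVP in the gas phase. The third kind brings a 29.4 kcal/mol barrier in free energy (harmonic, 1 atm) above the reactant at its lowest located minimum at ωB97M-V/def2-TZVP//B3LYP-D3(BJ)/def2-SVP in the gas phase.

The treatment of low modes after Grimme gives each vibration an entropy between that of a harmonic oscillator and that of a free rotor, closer to the rotor the softer the vibration, while zero-point energy and enthalpy stay harmonic. This treatment yields a 28.5 kcal/mol barrier in free energy (low modes after Grimme, 1 atm) above the reactant at its lowest located minimum at ωB97M-V/def2-TZVP//B3LYP-D3(BJ)/def2-SVP in the gas phase. The standard state comes next, with a 29.4 kcal/mol barrier in free energy (harmonic, 1 M) above the reactant at its lowest located minimum at ωB97M-V/def2-TZVP//B3LYP-D3(BJ)/def2-SVP in the gas phase, and beside it a 28.5 kcal/mol barrier in free energy (low modes after Grimme, 1 M) above the reactant at its lowest located minimum at ωB97M-V/def2-TZVP//B3LYP-D3(BJ)/def2-SVP in the gas phase.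

And what does the choice of method do? Keeping the structures of the saddle point and of the minima on both sides as B3LYP-D3(BJ)/def2-SVP gave them, the barrier in electronic energy above the reactant at its lowest located minimum in the gas phase is 21.5 kcal/mol at B3LYP-D3(BJ)/def2-SVP, 18.8 kcal/mol at PBE0-D3(BJ)/def2-SVP, 19.9 kcal/mol at PBE0-D3(BJ)/def2-TZVP, 26.8 kcal/mol at ωB97X-D/def2-TZVP and 26.1 kcal/mol at ωB97M-V/def2-TZVP. Taken one at a time, set against B3LYP-D3(BJ)/def2-SVP, PBE0-D3(BJ)/def2-SVP//B3LYP-D3(BJ)/def2-SVP lowers the barrier, counted from the reactant at its lowest located minimum, by 2.7 kcal/mol, both in electronic energy in the gas phase. Next, set against B3LYP-D3(BJ)/def2-SVP, PBE0-D3(BJ)/def2-TZVP//B3LYP-D3(BJ)/def2-SVP lowers the barrier, counted from the reactant at its lowest located minimum, by 1.7 kcal/mol, both in electronic energy in the gas phase. Last, set against B3LYP-D3(BJ)/def2-SVP, ωB97X-D/def2-TZVP//B3LYP-D3(BJ)/def2-SVP raises the barrier, counted from the reactant at its lowest located minimum, by 5.3 kcal/mol, both in electronic energy in the gas phase.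

Where does the step lead? The path closes with a -44.4 kcal/mol reaction energy in electronic energy between the minima at the two ends of the path at ωB97M-V/def2-TZVP//B3LYP-D3(BJ)/def2-SVP in the gas phase. It also carries a -42.4 kcal/mol reaction energy in electronic energy between the minima at the two ends of the path at B3LYP-D3(BJ)/def2-SVP in the gas phase. The step has a -42.3 kcal/mol reaction energy in electronic energy between the separate, relaxed molecules of the two sides at ωB97M-V/def2-TZVP//B3LYP-D3(BJ)/def2-SVP in the gas phase. The blind forecast of -38.0 kcal/mol for the reaction energy in electronic energy between the separate, relaxed molecules of the two sides at ωB97M-V/def2-TZVP//B3LYP-D3(BJ)/def2-SVP in the gas phase came out 4.3 kcal/mol too high.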